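What sits at the reacting atoms? In `N#Cc1cccc(-c2ccc[c:6](-[c:4]3[n:8][o:2][c:7](=O)[o:3]3)c2)c1>>N#Cc1cccc(-c2ccc[c:6]([N:8]=[C:4]=[O:3])c2)c1.O=[C:7]=[O:2]`, C6 is a carbon of a benzene ring, and it carries C4, a member of a five-membered ring that runs through C4, N8, O2, C7 and O3 and closes back on C4. Within that ring, C4 has N8 and O3 as neighbours, while C7 has O2 and O3 as neighbours and also holds a carbonyl oxygen outside the ring. As drawn, from left to right, this step is a loss of carbon dioxide from a dioxazolone to an isocyanate (the Lossen type).

What else belongs to the reactant? The benzene ring of C6 bears a second benzene ring, meta to C6. This second ring has a cyano group meta to the link between the rings.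

What stands on the product side? There are two molecules. One is the isocyanate, with the chain C6, N8, C4, O3 and the same pair of linked benzene rings with its cyano group. The other is carbon dioxide, with C7 between O2 and the carbonyl oxygen of the reactant.

Which bonds are new, and which are gone? C6-N8 is the one new bond. Three bonds break: C6-C4, N8-O2 and C7-O3. C4-O3 rises to a double bond, and so does O2-C7.

What are the neighbours of the atoms at the ends of these bonds? In the reactant, N8 has C4 and O2 as neighbours; on the product side, it has C6 and C4. O3 is bonded to C4 alone on the product side, and O2 to C7 alone.

Both levels are run on one set of geometries, from B3LYP-D3(BJ)/def2-SVP; the comparison is of electronic energies in the gas phase; a reaction energy is the difference between the separate, relaxed molecules of the two sides.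

From B3LYP-D3(BJ)/def2-SVP to ωB97M-V/def2-TZVP this step's reaction energy goes from -41.4 kcal/mol to -38.3 kcal/mol: a shift of +3.1 kcal/mol.

For this class (256 counted steps), shifts run from +2.8 kcal/mol to +3.5 kcal/mol in eight cases of ten, with a median of +3.1 kcal/mol; among those counted, this step lies inside that span.

As to a further step of the class, add 3.1 kcal/mol to the value at B3LYP-D3(BJ)/def2-SVP, and the result estimates that step's reaction energy at ωB97M-V/def2-TZVP, usually to within 0.4 kcal/mol, as far as that span reaches from the median; that margin is on the change of level alone.

Worked on this step, -41.4 kcal/mol plus 3.1 kcal/mol makes -38.3 kcal/mol: the value at ωB97M-V/def2-TZVP, to the tenth.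

How often such an estimate holds was counted on some computed cases of the class; for further cases it may hold less often.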